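The bonds that have to be made and broken are fixed by the labelled reaction `C[Si](C)(C)[CH:4]=[N+:1]=[N-:3].COC[CH:9]=[CH2:6]>>COC[C@@H:9]1[N:3]=[N:1][C@H:4]([Si](C)(C)C)[CH2:6]1`. As drawn, from left to right, this step is a 1,3-dipolar cycloaddition of a diazo compound to an alkene. The two bonds to be made are C4-C6 and N3-C9, each joining an atom of the diazo compound to an atom of the alkene. The drawn structures show no bond lost outright between any two atoms; what they show instead is a change in drawn bond type. C4-N1, drawn double in the diazo compound, drops to a single bond in the product. C6-C9, drawn double in the alkene, likewise drops to a single bond. N1-N3 is drawn as a double bond on both sides of the reaction, and the formal charges on N1 and N3 are absent from the product.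

The diazo compound `C[Si](C)(C)[CH:4]=[N+:1]=[N-:3]` is trimethylsilyldiazomethane. Its three reacting atoms run C4, N1, N3: C4 carries one hydrogen and the trimethylsilyl group, N1 stands in the middle with a formal positive charge, and N3 is the terminal nitrogen with a formal negative charge. The alkene `[CH2:6]=[CH:9]COC` is allyl methyl ether. C6 is its terminal methylene end and bears hydrogens alone, whereas C9 carries one hydrogen and the methoxymethyl group, whose oxygen stands one carbon away from C9.

The product `COC[C@H:9]1[CH2:6][C@@H:4]([Si](C)(C)C)[N:1]=[N:3]1` is a five-membered ring of three carbons and two nitrogens, running C9, N3, N1, C4, C6 and back to C9. As drawn, the carbon bearing silicon is joined to the unsubstituted end of the alkene, and the terminal nitrogen is joined to the carbon bearing the methoxymethyl group. C6 remains a methylene group, flanked by C4 and C9, so the two substituted ring carbons stand one atom apart. N1 and N3 carry no substituent. C4 and C9 are both stereocentres as drawn, each holding a hydrogen, a ring nitrogen, the ring carbon C6 and its own substituent.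

The drawn ends state which atoms change partners; how far the two new bonds have come at the saddle point is a matter for the calculation. At the saddle point the reacting atoms C4, N1, N3, C9 and C6 form a ring of five atoms.

Counted from the complex of the two partners, the energies are electronic, at B3LYP-D3(BJ)/def2-SVP in the gas phase; how far a bond has come is measured by the share made of its change in Wiberg bond order from end to end of the path. The barrier comes to 20.0 kcal/mol, the reaction energy to -21.3 kcal/mol. The saddle point has C4-C6 at 2.17 Å (bond order 0.41) and N3-C9 at 2.27 Å (bond order 0.32). On the mean the two forming bonds have come 37% of their way at the saddle point; the 657 steps of its class computed alike show a median of 34%, eight of ten between 27% and 39%: this step lies inside that span. Cut in two at their median reaction energy, -23.3 kcal/mol, these steps part so: the more downhill half has its saddle points at a median of 32%, the other half at 37%: in this class the bonds have come less far at the saddle points of the more downhill steps; this step is of the less downhill half. Beside two other classes computed alike, from the most downhill on, each with its median reaction energy and the median of how far the bonds have come at its saddle points: a 1,3-dipolar cycloaddition of an azomethine ylide to an alkene, 258 steps: -43.0 kcal/mol, 27%; this step's class, 657 steps: -23.3 kcal/mol, 34%; a [1,5]-sigmatropic shift of a silyl group around a cyclopentadiene ring, 152 steps: +1.4 kcal/mol, 51%. Eight of ten or more of the steps of this step's class keep within 7 points of its median; allow for as much on a next step of the class; less far the more downhill that next step is. At the more reliable ωB97M-V/def2-TZVP the median reaction energy for this step's class would be about -31 kcal/mol in place of -23.3 kcal/mol. At ωB97M-V/def2-TZVP the median reaction energy for the 1,3-dipolar cycloaddition of an azomethine ylide to an alkene would be about -52 kcal/mol in place of -43.0 kcal/mol.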